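Start with me at the reactant end of the path, where every bond stands as drawn: `C1CC1[N+:7](=[CH2:1])[O-:8].O=C[CH:6]=[CH2:5]>>O=C[C@@H:6]1[O:8][N:7](C2CC2)[CH2:1][CH2:5]1`. As drawn, from left to right, this step is a 1,3-dipolar cycloaddition of a nitrone to an alkene.

Take the left-hand partner, `[CH2:1]=[N+:7]([O-:8])C1CC1`. What do you see? A carbon, C1, joined by a double bond to N7. N7 bears the formal positive charge, and it also carries a three-membered carbon ring and O8, which bears the formal negative charge. Now the right-hand partner, `[CH2:5]=[CH:6]C=O`. What does it offer? A double bond C5-C6, with C5 as the methylene end and C6 carrying the formyl group.

Which bonds must change on the way to `O=C[C@H:6]1[CH2:5][CH2:1][N:7](C2CC2)[O:8]1`? Compare the two sides and you can read it off. C1-C5 forms and O8-C6 forms: two new bonds. C1-N7 drops to a single bond, and so does C5-C6. Count round the new ring in the drawing: O8, N7, C1, C5, C6, five atoms, with the formyl group on C6 and the three-membered ring still on N7. The transition state on this path is exo, with the formyl group s-cis to the C5-C6 double bond.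

That much you can take from the drawing. What it leaves open is the course of the path, and for that you need the calculation. Before we go on, unless the sentence names something else, read every energy as electronic energy at B3LYP-D3(BJ)/def2-SVP in the gas phase and every barrier as measured from the complex of the two partners. Also, by bond order is meant the Wiberg bond order in the IAO basis, by charge the IAO charge.

Where do C1 and C5 stand, and O8 and C6, at the opening of the stretch in which the bonds change? In the calculation, at 2% of the stretch of the path in which the bonds change, the electronic energy at B3LYP-D3(BJ)/def2-SVP in the gas phase is 2.6 kcal/mol above the complex of the two partners, with C1-C5 at 2.64 Å (bond order 0.09), O8-C6 at 2.62 Å (0.06).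

Where does the transition state lie? On the computed path, the transition state is reached at 38% of the stretch of the path in which the bonds change. Is that early or late? Early or late is judged here by the bond orders: on average the two forming bonds have come 35% of their way at the transition state (early under 40%, late over 60%), which makes it early; the place on the way, in per cent of the stretch, is a second measure. Which of the two new bonds has come further there? At the transition state, C1-C5 is further along than O8-C6.

And how high is that pass? The calculation gives a barrier that comes to 9.2 kcal/mol in electronic energy above the complex of the two partners at B3LYP-D3(BJ)/def2-SVP in the gas phase. Right beside it stands a barrier that comes to 13.6 kcal/mol in electronic energy above the complex of the two partners at ωB97M-V/def2-TZVP//B3LYP-D3(BJ)/def2-SVP in the gas phase.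

Do C1-C5 and O8-C6 change together or one after the other? Along the path C1-C5 changes before O8-C6. C1-C5 is half changed at 39% of the stretch of the path in which the bonds change, and O8-C6 is half changed at 69% of that stretch. The path runs in one stage.

Look again at O8-C6 and C1-C5. As computed, at 97% of the stretch of the path in which the bonds change, the electronic energy at B3LYP-D3(BJ)/def2-SVP in the gas phase is 10.3 kcal/mol below the complex of the two partners, with C1-C5 at 1.55 Å (bond order 0.96), O8-C6 at 1.61 Å (0.83). The point at 97% of that stretch is not the path's end: its energy stands 7.3 kcal/mol above the minimum at the product end of the path. For the step as drawn, you are left with a reaction energy that comes to -17.6 kcal/mol in electronic energy between the minima at the two ends of the path at B3LYP-D3(BJ)/def2-SVP in the gas phase.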